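Student: Which bonds have to be made and broken in `CC[S:8]([CH2:7][CH3:6])=[N:1]C(=O)C1OCCO1>>[CH2:6]=[CH2:7].CC[S:8][NH:1]C(=O)C1OCCO1`, and what does the calculation say of this step?

Tutor: H6-N1 has to form, while H6-C6 and C7-S8 have to break. The step drawn here, read from left to right, is a syn elimination of a sulfilimine over five centres, the nitrogen taking the beta hydrogen, giving an alkene and a sulfenamide.

The left side is a single molecule, `CC[S:8]([CH2:7][CH3:6])=[N:1]C(=O)C1OCCO1`. Its sulfur, S8, carries two ethyl groups and a double bond to N1. One of those ethyl groups is the reacting one: C7 is its methylene carbon, bonded to S8, and C6 is its methyl carbon, which gives up H6. N1 bears an acyl group and carries no hydrogen on this side. The carbonyl carbon of that acyl group is joined to a five-membered ring with two oxygen atoms in it, and both oxygens are bonded to the ring carbon that holds the carbonyl group.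

The right side has two molecules. The alkene `[CH2:6]=[CH2:7]` consists of C6 and C7 with their remaining hydrogens, and C6-C7 rises to a double bond. The sulfenamide `CC[S:8][NH:1]C(=O)C1OCCO1` holds all the other atoms: S8 is bonded to a single carbon here, the former H6 sits on N1, and the bond between sulfur and nitrogen is drawn single.

In this class one molecule becomes two; everything here is at B3LYP-D3(BJ)/def2-SVP in the gas phase, the geometries and harmonic frequencies too; a reaction energy here is the product side's energy less the reactant side's, taken between the separate, relaxed molecules of the two sides. This step has an electronic reaction energy of 0.9 kcal/mol; with zero-point energy it stands at -1.7 kcal/mol: a correction of -2.6 kcal/mol. Every vibration keeps some energy even at absolute zero, its zero-point energy, and the correction is the change of that energy; two molecules made from one have fewer vibrations together than the one had. Across all classes, over 8,900 computed steps in which one molecule becomes two (none larger than 27 non-hydrogen atoms), the median of the corrections is -3.7 kcal/mol and four in five fall between -5.0 kcal/mol and -2.4 kcal/mol; for a step whose class is not counted, that gives the rule by the count of molecules: electronic reaction energy less 3.7 kcal/mol, margin 1.3 kcal/mol. Narrowed to this class (95 counted steps) the median correction is -2.6 kcal/mol and four in five fall between -3.0 kcal/mol and -2.3 kcal/mol; this step's own correction lies inside that range. With the class known, take 2.6 kcal/mol off a further step's electronic reaction energy to get the one with zero-point energy, with a margin of 0.4 kcal/mol, and at least four in five of the counted corrections lie that near the median; neither margin says how accurate a reaction energy is at this level: each measures the spread of the correction. This step by the count of molecules: -2.8 kcal/mol, against -1.7 kcal/mol from the calculation, a gap of 1.1 kcal/mol, inside the count's margin of 1.3 kcal/mol. The class's rule on this step: 0.9 kcal/mol less 2.6 kcal/mol gives -1.7 kcal/mol, which is the computed value to the tenth; the nearer estimate is the class's. B3LYP-D3(BJ)/def2-SVP puts this step's electronic reaction energy too low: on the same geometries ωB97M-V/def2-TZVP gives +5.7 kcal/mol. With zero-point energy that makes +3.1 kcal/mol, which is uphill, not downhill.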